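At the reactant end of the path the ring is closed: `COc1cccc([C:5]2=[C:4](C(F)(F)F)[CH2:2][N:6]=[N:1][CH2:7]2)c1`. Six atoms make it up, running C5, C4, C2, N6, N1, C7 around the ring. C5 carries the methoxyphenyl group and C4 the trifluoromethyl group, with a double bond between them. C2 and C7 are methylene carbons, and each is bonded to one nitrogen of the N1-N6 double bond. The whole change as drawn is `COc1cccc([C:5]2=[C:4](C(F)(F)F)[CH2:2][N:6]=[N:1][CH2:7]2)c1>>COc1cccc([C:5]([C:4](C(F)(F)F)=[CH2:2])=[CH2:7])c1.[N:6]#[N:1]`. As drawn, from left to right, this step is a retro-Diels-Alder loss of dinitrogen from a 3,6-dihydropyridazine to a diene.

Two bonds break, C2-N6 and C7-N1, and N1 and N6 leave as `[N:6]#[N:1]`. What stays behind is `[CH2:7]=[C:5]([C:4](=[CH2:2])C(F)(F)F)c1cccc(OC)c1`. In the drawing, C2-C4 rises to a double bond, C5-C7 rises to a double bond, and C4-C5 drops to a single bond. N1-N6 ends as the triple bond of dinitrogen. C2 is bonded to C4 and C7 to C5, so the two breaking bonds have different neighbours: one carbon sits next to the trifluoromethyl group, the other next to the methoxyphenyl group.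

What the drawing leaves open is where the transition state lies, how high it stands, and whether the two carbon-nitrogen bonds go in turn or at once. Two conventions apply to everything that comes next. Charges are IAO charges and bond orders are Wiberg bond orders in the IAO basis. Unless something else is named, an energy here is an electronic energy at B3LYP-D3(BJ)/def2-SVP in the gas phase, and a barrier is counted from the minimum at the reactant end of the path.

Look at C2-N6 and C7-N1 on the climb. 25% into the stretch of the path in which the bonds change, the electronic energy at B3LYP-D3(BJ)/def2-SVP in the gas phase stands at 10.7 kcal/mol above the minimum at the reactant end of the path; C2-N6 is 1.81 Å long (bond order 0.62), C7-N1 is 1.79 Å long (0.64).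

Where, in the stretch in which C2-N6 and C7-N1 change, does the transition state lie? The transition state lies at 29% of the stretch of the path in which the bonds change. Judged by how far the bond changes have come, the transition state is central.

How high is it? The calculation gives a barrier in electronic energy above the minimum at the reactant end of the path at B3LYP-D3(BJ)/def2-SVP in the gas phase that comes to 11.0 kcal/mol. Alongside it stands a barrier in electronic energy above the minimum at the reactant end of the path at ωB97M-V/def2-TZVP//B3LYP-D3(BJ)/def2-SVP in the gas phase that comes to 13.4 kcal/mol.

Do C2-N6 and C7-N1 change one after the other, or at once? Along the path C2-N6 and C7-N1 change together. C2-N6 and C7-N1 are about equally far along at the transition state. The path has a single stage.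

Turn again to C2-N6 and C7-N1. 97% into the stretch of the path in which the bonds change, the electronic energy at B3LYP-D3(BJ)/def2-SVP in the gas phase stands at 18.0 kcal/mol below the minimum at the reactant end of the path; C2-N6 is 2.51 Å long (bond order 0.05), C7-N1 is 2.51 Å long (0.05). At 97% of that stretch the path is not yet at its end: the energy there lies 12.7 kcal/mol above the minimum at the product end of the path. The step as a whole carries a -30.7 kcal/mol reaction energy in electronic energy between the minima at the two ends of the path at B3LYP-D3(BJ)/def2-SVP in the gas phase. B3LYP-D3(BJ)/def2-SVP puts this step's reaction energy too high: on the same geometries ωB97M-V/def2-TZVP gives -36.4 kcal/mol.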